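`CO[B:5](OC)[CH2:2][C:8](C1OCCO1)=[O:6]`

Look first at the groups around the reacting atoms. Boron B5 carries two methoxy groups and sits on the methylene carbon C2. C2 is bonded to the carbonyl carbon C8, and C8 holds the carbonyl oxygen O6 and a dioxolane ring. Here is the whole step: `CO[B:5](OC)[CH2:2][C:8](C1OCCO1)=[O:6]>>CO[B:5](OC)[O:6][C:8](C1OCCO1)=[CH2:2]`.

As drawn, from left to right, this step is a 1,3-shift of boron from carbon to oxygen in an alpha-boryl ketone.

Now read across the arrow. B5-O6 forms and B5-C2 breaks. C2-C8 rises to a double bond, and C8-O6 drops to a single bond.

What would you expect from these structures alone? The forecaster pictured a ring of B5, C2, C8 and O6 in the transition state. The forecaster reasoned that the empty boron orbital would take up a lone pair of O6. It reasoned that such a shift would pay a geometric price. It expected the electrophilic boron and the donor oxygen to ease the shift. It expected the methoxy lone pairs to weaken the pull of boron on O6 and to raise the barrier. The forecaster reasoned that the new boron-oxygen bond would be much stronger than the boron-carbon bond. It argued that trading the carbon-oxygen double bond for a weaker carbon-carbon double bond would pay back part of that gain. The forecaster concluded that the step would run downhill. It guessed a figure for the barrier and one for the reaction energy.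

So how high is the barrier? Barriers are counted from the reactant at its lowest located minimum; unless something else is named they are given in electronic energy, in the gas phase, at ωB97M-V/def2-TZVP//B3LYP-D3(BJ)/def2-SVP. The calculation arrives at a 31.3 kcal/mol barrier in electronic energy above the reactant at its lowest located minimum at ωB97M-V/def2-TZVP//B3LYP-D3(BJ)/def2-SVP in the gas phase. The blind forecast of 24.0 kcal/mol for the barrier in electronic energy above the reactant at its lowest located minimum at ωB97M-V/def2-TZVP//B3LYP-D3(BJ)/def2-SVP in the gas phase was 7.3 kcal/mol too low.

Now keep the same saddle point and change the kind of energy. Zero-point energy is the energy of vibration that a molecule keeps even in its lowest state. With it you have a 29.6 kcal/mol barrier in electronic energy with zero-point energy above the reactant at its lowest located minimum at ωB97M-V/def2-TZVP//B3LYP-D3(BJ)/def2-SVP in the gas phase. Next comes a 29.4 kcal/mol barrier in enthalpy above the reactant at its lowest located minimum at ωB97M-V/def2-TZVP//B3LYP-D3(BJ)/def2-SVP in the gas phase. The step then shows a 29.3 kcal/mol barrier in free energy (harmonic, 1 atm) above the reactant at its lowest located minimum at ωB97M-V/def2-TZVP//B3LYP-D3(BJ)/def2-SVP in the gas phase. What about the low modes? Their treatment gives a 29.7 kcal/mol barrier in free energy (low modes after Grimme, 1 atm) above the reactant at its lowest located minimum at ωB97M-V/def2-TZVP//B3LYP-D3(BJ)/def2-SVP in the gas phase. And the standard state? The other choice gives a 29.3 kcal/mol barrier in free energy (harmonic, 1 M) above the reactant at its lowest located minimum at ωB97M-V/def2-TZVP//B3LYP-D3(BJ)/def2-SVP in the gas phase and a 29.7 kcal/mol barrier in free energy (low modes after Grimme, 1 M) above the reactant at its lowest located minimum at ωB97M-V/def2-TZVP//B3LYP-D3(BJ)/def2-SVP in the gas phase.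

Now hold the geometries and change the level. With the saddle point and the minima on both sides kept as optimised at B3LYP-D3(BJ)/def2-SVP, the barrier in electronic energy above the reactant at its lowest located minimum in the gas phase comes to 33.9 kcal/mol at B3LYP-D3(BJ)/def2-SVP, 31.6 kcal/mol at B3LYP/6-31G(d), 30.9 kcal/mol at M06-2X/def2-TZVP, 33.3 kcal/mol at ωB97X-D/def2-TZVP and 31.3 kcal/mol at ωB97M-V/def2-TZVP. Compare each with the level of the geometry: in electronic energy in the gas phase, the change from B3LYP-D3(BJ)/def2-SVP to B3LYP/6-31G(d)//B3LYP-D3(BJ)/def2-SVP lowers the barrier, counted from the reactant at its lowest located minimum, by 2.3 kcal/mol. Next in that comparison, in electronic energy in the gas phase, the change from B3LYP-D3(BJ)/def2-SVP to M06-2X/def2-TZVP//B3LYP-D3(BJ)/def2-SVP lowers the barrier, counted from the reactant at its lowest located minimum, by 3.0 kcal/mol. Finally, in electronic energy in the gas phase, the change from B3LYP-D3(BJ)/def2-SVP to ωB97X-D/def2-TZVP//B3LYP-D3(BJ)/def2-SVP moves the barrier, counted from the reactant at its lowest located minimum, by 0.6 kcal/mol, which counts as about the same.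

What does a surrounding solvent do? Going from the gas phase to a conductor-like polarizable continuum model of acetonitrile at B3LYP-D3(BJ)/def2-SVP, in electronic energy, moves the barrier, counted from the reactant at its lowest located minimum, by 0.7 kcal/mol, which counts as about the same. With the second model of that solvent, going from the gas phase to the SMD (solvation model based on density) continuum model of acetonitrile at B3LYP-D3(BJ)/def2-SVP, in electronic energy, moves the barrier, counted from the reactant at its lowest located minimum, by 0.6 kcal/mol, which counts as about the same. Turn to the other solvent: going from the gas phase to a conductor-like polarizable continuum model of toluene at B3LYP-D3(BJ)/def2-SVP, in electronic energy, moves the barrier, counted from the reactant at its lowest located minimum, by 0.3 kcal/mol, which counts as about the same. In its second model, going from the gas phase to the SMD (solvation model based on density) continuum model of toluene at B3LYP-D3(BJ)/def2-SVP, in electronic energy, moves the barrier, counted from the reactant at its lowest located minimum, by 0.0 kcal/mol, which counts as about the same.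

Where does the step lead? The step has a reaction energy of -9.2 kcal/mol in electronic energy between the minima at the two ends of the path at B3LYP-D3(BJ)/def2-SVP in the gas phase. It also has a reaction energy of -8.8 kcal/mol in electronic energy between the minima at the two ends of the path at ωB97M-V/def2-TZVP//B3LYP-D3(BJ)/def2-SVP in the gas phase. The calculation adds a reaction energy of -9.8 kcal/mol in electronic energy between the separate, relaxed molecules of the two sides at ωB97M-V/def2-TZVP//B3LYP-D3(BJ)/def2-SVP in the gas phase. The blind forecast of -12.0 kcal/mol for the reaction energy in electronic energy between the separate, relaxed molecules of the two sides at ωB97M-V/def2-TZVP//B3LYP-D3(BJ)/def2-SVP in the gas phase was 2.2 kcal/mol too low.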